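Begin at the reactant end of the path, before any bond has started to change. You have two separate molecules in front of you, the alkene `CC(C)=COC(F)(F)F` and the peracid `O=C(OO)C1CC1`. What becomes of them? Written with its reacting atoms labelled, the step runs `C[C:5](C)=[CH:7]OC(F)(F)F.C1CC1[C:6](=[O:10])[O:9][OH:2]>>C[C:5]1(C)[C@H:7](OC(F)(F)F)[O:2]1.C1CC1[C:6]([OH:10])=[O:9]`.

As drawn, from left to right, this step is an epoxidation of an alkene by a peracid (the Prilezhaev reaction).

Take the alkene now. What sits on its double bond? The two alkene carbons are C5 and C7. C5 carries two methyl groups. C7 carries one hydrogen and an oxygen, and that oxygen in turn carries a trifluoromethyl group. So you are looking at a double bond whose two ends bear different groups.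

And the peracid? Read it along its chain. A cyclopropyl group sits on C6. C6 is double-bonded to O10 and single-bonded to O9. O9 is joined to O2, and O2 carries H2. The reacting atoms of this partner thus form a chain of C6, O9, O2 and H2, with O10 on C6.

Which bonds have to change to get from these structures to the products? Three bonds form, C5-O2, C7-O2 and H2-O10, and two break, O2-H2 and O2-O9. Look at O2 for a moment: it leaves O9, gives up H2, and comes to bridge C5 and C7. C5-C7 drops to a single bond. The product `C[C:5]1(C)[O:2][C@H:7]1OC(F)(F)F` holds a three-membered ring of two carbons and one oxygen. The two methyl groups stay on C5 in that product, and the trifluoromethoxy group and the hydrogen stay on C7.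

Where does H2 go? It moves from O2 to O10. On the acid side, O9-C6 rises to a double bond and C6-O10 drops to a single bond, so the two oxygens on C6 swap their roles as drawn. What remains is the carboxylic acid `[O:9]=[C:6]([OH:10])C1CC1`, with the cyclopropyl group still on C6.

A bond's progress is the share made of its change in Wiberg bond order from end to end of the path; the energies, electronic, in the gas phase, at B3LYP-D3(BJ)/def2-SVP, count from the complex of the two partners. The step has a barrier of 18.5 kcal/mol and a reaction energy of -56.6 kcal/mol. At the saddle point C5-O2 measures 2.12 Å (bond order 0.27), C7-O2 measures 2.04 Å (bond order 0.30), H2-O10 measures 1.59 Å (bond order 0.17), O2-H2 measures 1.02 Å (bond order 0.70) and O2-O9 measures 1.85 Å (bond order 0.50). 28%: so far, on the mean, the several forming and breaking bonds have come at the saddle point; over 176 steps of the class, computed alike, the median is 27%, and the middle eight tenths run from 23% to 31%: this step lies inside that span. Up to a reaction energy of -53.6 kcal/mol, their median, these steps make up the more downhill half, with saddle points at a median of 27%; the other half at 29%: in this class the bonds have come less far at the saddle points of the more downhill steps; this step is of the more downhill half. The 116 classes computed alike, cut in three by their median reaction energies: in the most downhill third (-107.7 kcal/mol to -31.9 kcal/mol) the classes' saddle points lie at a median of 27%, in the middle third at 40%, in the third at the uphill end (-6.0 kcal/mol to +37.8 kcal/mol) at 51%; this step's class, at -53.6 kcal/mol, is of the first third; for related steps textbooks know this direction, the more downhill the earlier the saddle point, as the Hammond postulate. Eight of ten or more of the steps of this step's class keep within 4 points of its median; allow for as much on a next step of the class; less far the more downhill that next step is.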